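Which bonds have to be made and broken in `COC(=O)[C:7]#[N+:8][N-:2]C.C[CH:4]=[O:5]>>COC(=O)[C:7]1=[N:8][N:2](C)[C@H:4](C)[O:5]1`? The step drawn here, read from left to right, is a 1,3-dipolar cycloaddition of a nitrile imine to a carbonyl group. You make two new bonds, C7-O5 and N2-C4. And what has to give way? Nothing breaks outright: the triple bond C7-N8 drops to a double bond, and the carbonyl bond O5-C4 drops to a single bond. Now look at the two molecules. The nitrile imine `C[N-:2][N+:8]#[C:7]C(=O)OC` carries a formal positive charge on N8 and a formal negative charge on N2; a methyl ester group sits on C7 and a methyl group on N2. Its partner is acetaldehyde, `C[CH:4]=[O:5]`, where C4 bears a methyl group and a hydrogen, and O5 is the carbonyl oxygen. What is new in `COC(=O)[C:7]1=[N:8][N:2](C)[C@H:4](C)[O:5]1`? You now have a five-membered ring with no formal charges, closed through O5 and N2: C7 bears the ester group and O5, N2 bears its methyl group and C4, and C4 is a stereocentre carrying its methyl group and hydrogen. Geometries from B3LYP-D3(BJ)/def2-SVP; on them electronic energies in the gas phase, barriers from the separated molecules. 10.7 kcal/mol at M06-2X/def2-TZVP, 8.3 kcal/mol at ωB97M-V/def2-TZVP: this step's barrier moves by -2.4 kcal/mol between the two. In its class 60 steps are computed alike, median move -2.3 kcal/mol; eight of ten of those steps lie between -3.3 kcal/mol and -1.5 kcal/mol: this step lies inside that span. The barrier at ωB97M-V/def2-TZVP of a next step computed alike is estimated by its barrier at M06-2X/def2-TZVP with the class's median added, give or take 1.0 kcal/mol: among the steps counted the allowance covered eight of ten or more. This step itself: 10.7 kcal/mol at M06-2X/def2-TZVP against 8.3 kcal/mol at ωB97M-V/def2-TZVP, 2.4 kcal/mol apart; with the median added 8.4 kcal/mol, 0.1 kcal/mol apart: within the allowance. This step is itself among the 60 steps counted.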